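In `C=[C:2](N)[CH2:4][C-:7]=[NH2+:5]>>C=[C:2](N)[C:7]([NH2:5])=[CH2:4]`, C7-C2 has to be made and C2-C4 has to be broken: what happens at these atoms, and what does the barrier of the step come to?

A carbon-carbon bond forms, a carbon-carbon bond breaks, a carbon-carbon single bond becomes a double bond and a carbon-nitrogen double bond becomes a single bond: this pattern the step shares with the other members of its class, steps that start from one molecule, all from a public data set, all recomputed alike.

For the class it counts which bonds change and which of them share an atom, nothing else in the molecule; no member has more than 10 non-hydrogen atoms.

Let us go through the drawing patiently. The reactant is an open chain of four carbon atoms that carries two nitrogen atoms. At one end a methylene group is doubly bonded to C2, and C2 also bears an amino group. C2 is joined by a single bond to C4, a methylene carbon with two hydrogens, and C4 is joined to C7. C7 has a formal negative charge and bears no hydrogen. It is doubly bonded to N5, which has a formal positive charge and two hydrogens, and the molecule as a whole is neutral. In the step, C2 exchanges its partner C4 for C7: C7-C2 forms and C2-C4 breaks. C7-N5 drops to a single bond, and C7-C4 rises to a double bond. At the saddle point three of the four labelled atoms form a ring, and the fourth lies outside it. The product `C=[C:2](N)[C:7](=[CH2:4])[NH2:5]` carries no formal charge, and its two amino groups stand on the neighbouring carbons C2 and C7 of a diene.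

Both barriers are electronic energies in the gas phase, counted from the minimum at the reactant end of the path, on geometries from B3LYP-D3(BJ)/def2-SVP.

This step's barrier reads 40.5 kcal/mol at M06-2X/def2-TZVP and 42.7 kcal/mol at ωB97M-V/def2-TZVP, a move by +2.2 kcal/mol.

Among the 137 steps of its class computed alike the median move is +2.1 kcal/mol; between +1.2 kcal/mol and +2.8 kcal/mol lie eight of ten: this step lies inside that span.

For a next step computed alike expect the barrier at ωB97M-V/def2-TZVP within 0.9 kcal/mol of its barrier at M06-2X/def2-TZVP plus the class's median: it held in eight of ten or more of these steps.

This step's own barriers, 40.5 kcal/mol at M06-2X/def2-TZVP and 42.7 kcal/mol at ωB97M-V/def2-TZVP, differ by 2.2 kcal/mol; once the median is added the distance is 0.1 kcal/mol (the sum: 42.6 kcal/mol): within the allowance.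

This step is one of the 137 steps counted.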